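Let us begin with what the drawing gives us. In `[H]/[N:1]=[CH:3]\[C:2](=[CH2:7])C`, N1 carries one hydrogen and is double-bonded to C3. C3 carries one hydrogen and is joined to C2, C2 carries a methyl group, and C7 is the methylene end on C2. The other molecule, `[H][H]`, is two hydrogens and one bond.

Now we write the step out: `[H]/[N:1]=[CH:3]\[C:2](C)=[CH2:7].[H][H]>>C[C:2]([CH3:7])=[CH:3][NH2:1]`. Ha ends up on C7 and Hb on N1, so C7-Ha forms, N1-Hb forms and Hb-Ha breaks. In the same step N1-C3 drops to a single bond, C2-C3 rises to a double bond and C7-C2 drops to a single bond. In the product `C[C:2]([CH3:7])=[CH:3][NH2:1]`, C2 carries two methyl groups, and C3 carries the amino group. At the saddle point the reacting atoms N1, C3, C2, C7, Ha and Hb form a ring of six atoms.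

The saddle point and the minima on both sides are optimised at B3LYP-D3(BJ)/def2-SVP, and every other level here is a single point on those structures. So we have two questions on the board. How high is this saddle point above the starting molecules? And how far apart do the levels stand for this one step?

For the height, barriers are counted from the separated molecules; unless something else is named they are given in electronic energy, in the gas phase, at B3LYP-D3(BJ)/def2-SVP. The calculation arrives at a barrier in electronic energy above the separated molecules at B3LYP-D3(BJ)/def2-SVP in the gas phase that comes to 34.5 kcal/mol.

We stay with the same basis set for the next single point, which comes out with a barrier in electronic energy above the separated molecules at B3LYP/def2-SVP//B3LYP-D3(BJ)/def2-SVP in the gas phase that comes to 37.5 kcal/mol. Going from B3LYP-D3(BJ)/def2-SVP to B3LYP/def2-SVP//B3LYP-D3(BJ)/def2-SVP, in electronic energy in the gas phase, raises the barrier, counted from the separated molecules, by 3.0 kcal/mol.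

Now we change both functional and basis set on the same structures, and this single point brings a barrier in electronic energy above the separated molecules at M06-2X/def2-TZVP//B3LYP-D3(BJ)/def2-SVP in the gas phase that comes to 41.8 kcal/mol. Going from B3LYP-D3(BJ)/def2-SVP to M06-2X/def2-TZVP//B3LYP-D3(BJ)/def2-SVP, in electronic energy in the gas phase, raises the barrier, counted from the separated molecules, by 7.2 kcal/mol.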